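In `CC[N+:1](=[CH2:8])[O-:7].C/[N:2]=[CH:5]/CC(F)F>>CC[N:1]1[CH2:8][C@@H:5](CC(F)F)[N:2](C)[O:7]1`, two new bonds have to form, C8-C5 and O7-N2, and the five atoms N1, C8, C5, N2 and O7 end up in one ring. Two double bonds are involved as well: C8-N1 drops to a single bond, and C5-N2 drops to a single bond. The formal positive charge on N1 and the formal negative charge on O7 are gone in the product, which carries the ethyl group on N1, the methyl group on N2 and the difluoroethyl group on C5. The step drawn here, read from left to right, is a 1,3-dipolar cycloaddition of a nitrone to an imine. This way round is computed here as a rival to the other one; whether partners of these two kinds take it in an experiment is not said here. The transition state is endo, and its reacting atoms form a ring of five atoms.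

How high is the barrier of this step? Which kind of energy does that height refer to, and from which starting point is it counted? What follows is electronic energy at ωB97M-V/def2-TZVP on geometries from B3LYP-D3(BJ)/def2-SVP in the gas phase wherever nothing else is named, with each barrier counted from the separated molecules. On that footing the step faces a barrier in electronic energy above the separated molecules at ωB97M-V/def2-TZVP//B3LYP-D3(BJ)/def2-SVP in the gas phase that comes to 26.6 kcal/mol.

Zero-point energy is the vibrational energy that a molecule retains even at its lowest vibrational level. Once this term is included, the saddle point carries a barrier in electronic energy with zero-point energy above the separated molecules at ωB97M-V/def2-TZVP//B3LYP-D3(BJ)/def2-SVP in the gas phase that comes to 28.2 kcal/mol. Enthalpy comes next, with a barrier in enthalpy above the separated molecules at ωB97M-V/def2-TZVP//B3LYP-D3(BJ)/def2-SVP in the gas phase that comes to 27.5 kcal/mol. The step in free energy then shows a barrier in free energy (harmonic, 1 atm) above the separated molecules at ωB97M-V/def2-TZVP//B3LYP-D3(BJ)/def2-SVP in the gas phase that comes to 41.3 kcal/mol. Treating the low modes after Grimme gives a barrier in free energy (low modes after Grimme, 1 atm) above the separated molecules at ωB97M-V/def2-TZVP//B3LYP-D3(BJ)/def2-SVP in the gas phase that comes to 42.1 kcal/mol. The change of standard state leads to a barrier in free energy (harmonic, 1 M) above the separated molecules at ωB97M-V/def2-TZVP//B3LYP-D3(BJ)/def2-SVP in the gas phase that comes to 39.4 kcal/mol. For the same change, the low-mode treatment arrives at a barrier in free energy (low modes after Grimme, 1 M) above the separated molecules at ωB97M-V/def2-TZVP//B3LYP-D3(BJ)/def2-SVP in the gas phase that comes to 40.2 kcal/mol.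

Up to this point every count has begun at the separated molecules. The two partners also form a complex, the minimum at the reactant end of the path, and that minimum offers a second zero. The same saddle point then shows a barrier in electronic energy above the complex of the two partners at ωB97M-V/def2-TZVP//B3LYP-D3(BJ)/def2-SVP in the gas phase that comes to 32.2 kcal/mol. Its free-energy counterpart is a barrier in free energy (low modes after Grimme, 1 atm) above the complex of the two partners at ωB97M-V/def2-TZVP//B3LYP-D3(BJ)/def2-SVP in the gas phase that comes to 35.0 kcal/mol. How far apart do the two zeros lie? Counted from the complex of the two partners the barrier in electronic energy at B3LYP-D3(BJ)/def2-SVP in the gas phase is 9.2 kcal/mol higher than counted from the separated molecules. Keep basis-set superposition in mind: with a double-zeta basis, partners that sit close use each other's basis functions, so the complex and the saddle point both come out a few kcal/mol too low relative to the separated molecules.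

Where does the step lead? The step carries a reaction energy of 12.3 kcal/mol in electronic energy between the minima at the two ends of the path at B3LYP-D3(BJ)/def2-SVP in the gas phase. The same path carries a reaction energy of 6.9 kcal/mol in electronic energy between the minima at the two ends of the path at ωB97M-V/def2-TZVP//B3LYP-D3(BJ)/def2-SVP in the gas phase.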